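Exam question: for the reaction `[CH:8]#[N+:9][CH2-:6].O=[N+]([O-])[C:7]1=[CH:2]CCCC1>>O=[N+]([O-])[C@@:7]12CCCC[C@@H:2]1[CH2:6][N:9]=[CH:8]2`, state which bonds change, where the transition state lies on the path and how high the barrier is.

Answer. The structures come first. One reactant is `[CH:8]#[N+:9][CH2-:6]`. Its middle atom is N9, which carries the formal positive charge. N9 is triple-bonded to C8, and C8 carries one hydrogen. On its other side N9 is singly bonded to C6, a methylene end with the formal negative charge. The other reactant is `O=[N+]([O-])[C:7]1=[CH:2]CCCC1`. Its ring has six members and one carbon-carbon double bond. That double bond joins C7 and C2. C7 carries the nitro group, and C2 carries one hydrogen. The remaining ring atoms are four methylene groups in a row, running from C2 round to C7.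

Now compare the two sides of the arrow. Two bonds form, C8-C7 and C6-C2. C7-C2 drops to a single bond, and C8-N9 drops from a triple to a double bond. The nitro group stays on C7, C2 keeps its hydrogen, and C8 keeps its hydrogen as well. C8, C7, C2, C6 and N9 lie in one new ring, fused to the old ring along C7-C2. On the product side N9 and C6 carry no formal charge, and both C7 and C2 are drawn as stereocentres.

As drawn, from left to right, this step is a 1,3-dipolar cycloaddition of a nitrile ylide to an alkene.

For the path, two conventions apply: unless something else is named, barriers are counted from the complex of the two partners and given in electronic energy, in the gas phase, at B3LYP-D3(BJ)/def2-SVP; the bond orders are of Wiberg's kind, in the IAO basis and the charges are IAO charges.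

Where does the transition state lie? The transition state comes at 33% of the stretch of the path in which the bonds change. How high does it stand? The climb comes out as a barrier of 10.0 kcal/mol at B3LYP-D3(BJ)/def2-SVP in the gas phase, in electronic energy, above the complex of the two partners. Beside it stands a barrier of 11.5 kcal/mol at ωB97M-V/def2-TZVP//B3LYP-D3(BJ)/def2-SVP in the gas phase, in electronic energy, above the complex of the two partners. How far have the forming bonds C8-C7 and C6-C2 come at that point? At the transition state the two forming bonds stand, on average, at 25% of their change in bond order; under 40% counts as early and over 60% as late, so it is early; the per cent of the stretch measures something else, the place on the way. The path runs in one stage.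

Beyond the transition state, the atoms to look at are C8 and C7 on one side, C6 and C2 on the other. 52% into the stretch of the path in which the bonds change, the electronic energy at B3LYP-D3(BJ)/def2-SVP in the gas phase stands at 4.4 kcal/mol above the complex of the two partners; C8-C7 is 2.24 Å long (bond order 0.42), C6-C2 is 2.13 Å long (0.58).

Then the same four carbons, C6, C8, C2 and C7, come into view once more. 96% into that stretch the energy stands at -45.3 kcal/mol; C8-C7 is 1.72 Å long (bond order 0.86), C6-C2 is 1.65 Å long (0.95).

The point at 96% of that stretch is not the path's end: its energy stands 13.2 kcal/mol above the minimum at the product end of the path. The calculation gives a -58.5 kcal/mol reaction energy at B3LYP-D3(BJ)/def2-SVP in the gas phase, in electronic energy, between the minima at the two ends of the path. For steps of this kind the more reliable ωB97M-V/def2-TZVP puts the reaction energy about 8 kcal/mol lower than B3LYP-D3(BJ)/def2-SVP does, which would make it about -66 kcal/mol for this step.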